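`CC(=O)[C@@H:1]([O:4][C:2](C)=[O:8])[CH2:5]c1ccccc1`

A: Both reactions start from a methyl ketone whose C1 carries an acetoxy group through O4, with C5 joined to C1 and bearing the hydrogen H5. The phenyl member is drawn as `CC(=O)[C@@H:1]([O:4][C:2](C)=[O:8])[CH2:5]c1ccccc1>>C[C:2]([OH:8])=[O:4].CC(=O)/[CH:1]=[CH:5]/c1ccccc1`, and the isopropyl member as `CC(=O)[C@@H:1]([O:4][C:2](C)=[O:8])[CH2:5]C(C)C>>C[C:2]([OH:8])=[O:4].CC(=O)/[CH:1]=[CH:5]/C(C)C`.

B: And the bond changes?

A: As drawn, they are the same in both. The carbonyl oxygen O8 of the acetoxy group takes H5: H5-O8 forms, H5-C5 breaks and C1-O4 breaks. C2-O8 drops to a single bond, and C2-O4 and C5-C1 rise to double bonds, giving an enone beside the free acid. In each transition state the reacting atoms form a ring of six atoms, with the ketone carbonyl group s-cis to the forming C5-C1 double bond.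

B: Then what differs?

A: One group, the one on C5: a phenyl ring in one member, an isopropyl group in the other. C5 is itself a reacting atom. H5-C5 breaks there, and C5-C1 gains double-bond character.

B: Three questions, then. How high is the barrier for each member? How far have the two bonds to H5 come at each transition state? And what happens at C1, the atom next to C5?

A: For the energies, the level is ωB97M-V/def2-TZVP//B3LYP-D3(BJ)/def2-SVP in the gas phase, the energies are given in electronic energy and a barrier is counted from the reactant at its lowest located minimum, unless something else is named. From the phenyl member to the isopropyl member the barrier in electronic energy above the reactant at its lowest located minimum at ωB97M-V/def2-TZVP//B3LYP-D3(BJ)/def2-SVP in the gas phase goes up by 1.2 kcal/mol, from 51.0 kcal/mol to 52.2 kcal/mol.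

B: Now each transition state. Begin at C5 itself, with H5-C5 and its partner H5-O8.

A: A word on terms: bond orders are Wiberg bond orders in the IAO basis and charges are IAO charges, at B3LYP-D3(BJ)/def2-SVP. For those two bonds and several atoms, the two members are about the same in the share of its change in bond order that H5-O8 has made, the share of its change in bond order that H5-C5 has made, the charge on H5, the charge on C1, the charge on O4 and the charge on O8, all at the transition state. H5-C5 and H5-O8 are about equally far along at the transition state of the isopropyl member.

B: C5 stands outside that list. What charge does it carry in each member?

A: The calculation has C5 with a charge of -0.31 e at the transition state of the phenyl member, beside C5 with a charge of -0.29 e at the transition state of the isopropyl member.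

B: Next the carbon-oxygen bond at C1. How far has C1-O4 gone?

A: The share of its change in bond order that C1-O4 has made at the transition state of the phenyl member, 56%, is smaller than that at the transition state of the isopropyl member, 62%.

B: Where does each saddle point stand on its path?

A: The transition state is central in both members.

B: And where does the step end, once the acid and the enone have separated?

A: The reaction energy in electronic energy between the separate, relaxed molecules of the two sides at ωB97M-V/def2-TZVP//B3LYP-D3(BJ)/def2-SVP in the gas phase for the phenyl member, 14.3 kcal/mol, and that for the isopropyl member, 15.1 kcal/mol, are about the same.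

B: One last question: what do the barriers look like at the level that supplied the geometries?

A: The barrier in electronic energy above the reactant at its lowest located minimum at B3LYP-D3(BJ)/def2-SVP in the gas phase for the isopropyl member, 46.8 kcal/mol, is higher than that for the phenyl member, 45.2 kcal/mol.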